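`O=c1o[cH:8][cH:7][cH:9][cH:5]1.CCOC(=O)/[CH:2]=[CH:1]/C`

Which bonds are lost when C5-C2 and C8-C1 are made in `O=c1o[cH:8][cH:7][cH:9][cH:5]1.CCOC(=O)/[CH:2]=[CH:1]/C>>CCOC(=O)[C@@H:2]1[C@H:5]2C(=O)O[C@H:8]([CH:7]=[CH:9]2)[C@H:1]1C`?

The step drawn here, read from left to right, is a Diels-Alder reaction of a 2-pyrone with an alkene.

C5-C2 forms and C8-C1 forms, and the drawing marks no bond between two atoms as broken; what the new bonds replace is double-bond character. The pyrone `O=c1o[cH:8][cH:7][cH:9][cH:5]1` is a ring of five carbons and one oxygen. Read with localised double bonds, it has C5-C9 and C7-C8 as its double bonds, joined through the single bond C9-C7. C5 stands next to the ring carbonyl carbon, C8 stands next to the ring oxygen, and each carries one hydrogen. The alkene `CCOC(=O)/[CH:2]=[CH:1]/C` has its double bond between C2 and C1. C2 carries the ethyl ester group and one hydrogen, C1 carries a methyl group and one hydrogen, and the ester and methyl groups are drawn trans across C2-C1.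

The new bond C5-C2 joins the carbon beside the ring carbonyl to the carbon with the ethyl ester group. The new bond C8-C1 joins the carbon on the ring oxygen to the carbon with the methyl group. C5-C9 drops to a single bond, C7-C8 drops to a single bond, C2-C1 drops to a single bond, and C9-C7 rises to a double bond. The product `CCOC(=O)[C@@H:2]1[C@H:5]2C(=O)O[C@H:8]([CH:7]=[CH:9]2)[C@H:1]1C` is a bicycle with C5 and C8 as its bridgeheads. Three bridges of two atoms each link them: C9 and C7, C2 and C1, and the carbonyl carbon with the ring oxygen. C1, C2, C5 and C8 are each drawn with a defined configuration.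

The comparison is of electronic energies in the gas phase; the geometries come from B3LYP-D3(BJ)/def2-SVP and stay the same at both levels; each reaction energy is taken between the separate, relaxed molecules of the two sides.

The reaction energy of this step is -23.5 kcal/mol at B3LYP-D3(BJ)/def2-SVP, -28.6 kcal/mol at ωB97M-V/def2-TZVP: a shift of -5.1 kcal/mol.

In this class, with 317 steps counted, the shift has its median at -5.2 kcal/mol; -6.4 kcal/mol to -4.2 kcal/mol holds eight of ten; this step is among those counted and lies inside that span.

For a further step in this class, take 5.2 kcal/mol off its reaction energy at B3LYP-D3(BJ)/def2-SVP to estimate the one at ωB97M-V/def2-TZVP; the margin is 1.2 kcal/mol, as far as that span reaches from the median; that margin is on the change of level alone.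

This step by the rule: -23.5 kcal/mol less 5.2 kcal/mol comes to -28.7 kcal/mol, against -28.6 kcal/mol at ωB97M-V/def2-TZVP, a gap of 0.1 kcal/mol, inside the margin.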